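Before any number, I look at what hangs on the reacting atoms. In `CC(C)(C)[S@:9]([S:8][CH3:1])=[O:2]` one sulfur, S9, carries a tert-butyl group and the oxygen O2, drawn with a double bond. The other sulfur, S8, is joined to S9 and carries a plain methyl group, C1, and H1 is one of the three hydrogens on that methyl carbon. The whole step as drawn is `CC(C)(C)[S@:9]([S:8][CH3:1])=[O:2]>>[CH2:1]=[S:8].CC(C)(C)[S:9][OH:2]`.

As drawn, from left to right, this step is a syn elimination of a thiosulfinate over five centres, giving a thiocarbonyl compound and a sulfenic acid.

Reading the two sides against each other, H1 leaves C1 and ends up on O2: the H1-C1 bond breaks and the H1-O2 bond forms. S8-S9 breaks as well, and that splits the molecule in two. C1-S8 rises to a double bond, which gives the small thiocarbonyl compound. S9-O2 drops to a single bond, and S9 keeps its tert-butyl group and O2. At the saddle point the reacting atoms form a ring of five atoms: C1, H1, O2, S9 and S8.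

The saddle point and the minima on both sides were optimised at B3LYP-D3(BJ)/def2-SVP, and every other level here is a single point on those structures. How high is the barrier of this step? How far does that number differ from level to level? And where do the two products lie against the reactant?

The level is B3LYP-D3(BJ)/def2-SVP in the gas phase and the energies are given in electronic energy, unless something else is named; a barrier is counted from the reactant at its lowest located minimum.

On those structures the step needs a barrier in electronic energy above the reactant at its lowest located minimum at B3LYP-D3(BJ)/def2-SVP in the gas phase that comes to 18.1 kcal/mol. The first single point brings a barrier in electronic energy above the reactant at its lowest located minimum at M06-2X/6-31G(d)//B3LYP-D3(BJ)/def2-SVP in the gas phase that comes to 22.9 kcal/mol. The second single point brings a barrier in electronic energy above the reactant at its lowest located minimum at ωB97X-D/def2-SVP//B3LYP-D3(BJ)/def2-SVP in the gas phase that comes to 21.2 kcal/mol.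

Now the far end of the step, with `C=S` and `CC(C)(C)SO` apart from each other. The calculation puts this at a 23.8 kcal/mol reaction energy in electronic energy between the separate, relaxed molecules of the two sides at B3LYP-D3(BJ)/def2-SVP in the gas phase. The first single point gives a 21.1 kcal/mol reaction energy in electronic energy between the separate, relaxed molecules of the two sides at M06-2X/6-31G(d)//B3LYP-D3(BJ)/def2-SVP in the gas phase. The second gives a 20.2 kcal/mol reaction energy in electronic energy between the separate, relaxed molecules of the two sides at ωB97X-D/def2-SVP//B3LYP-D3(BJ)/def2-SVP in the gas phase.

Back to the barrier: how far does a quoted value differ, depending on which of these levels a paper uses? Going from B3LYP-D3(BJ)/def2-SVP to M06-2X/6-31G(d)//B3LYP-D3(BJ)/def2-SVP, in electronic energy in the gas phase, raises the barrier, counted from the reactant at its lowest located minimum, by 4.8 kcal/mol. For the other single point, going from B3LYP-D3(BJ)/def2-SVP to ωB97X-D/def2-SVP//B3LYP-D3(BJ)/def2-SVP, in electronic energy in the gas phase, raises the barrier, counted from the reactant at its lowest located minimum, by 3.1 kcal/mol.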